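`O=C[C:4](=[CH2:6])[CH2:9][CH2:2][C:7](C=O)=[CH2:1]`

The job is one bond to make, C6-C1, and one bond to break, C9-C2, in this reaction: `O=C[C:4](=[CH2:6])[CH2:9][CH2:2][C:7](C=O)=[CH2:1]>>O=C[C:4]([CH2:6][CH2:1][C:7](C=O)=[CH2:2])=[CH2:9]`. The step drawn here, read from left to right, is a Cope rearrangement.

The starting material is an open chain of six carbons with an aldehyde group at each end and a methylene group on each of the two carbons next to those aldehyde groups. C4 carries one aldehyde group, is doubly bonded to the methylene carbon C6 and is singly bonded to C9. C7 is built the same way: it carries the other aldehyde group, is doubly bonded to the methylene carbon C1 and is singly bonded to C2. C9 and C2 are the two methylene carbons in the middle of the chain, and the single bond between them is the one that goes. The reacting atoms run in the order C6, C4, C9, C2, C7, C1. C6 and C1, the two ends of that run, each bear two hydrogens and are the carbons that meet. The aldehyde groups stand on C4 and C7, the two inner carbons of the run next to each end. C9-C2 breaks and C6-C1 forms. C4-C9 rises to a double bond, C2-C7 rises to a double bond, C6-C4 drops to a single bond and C7-C1 drops to a single bond. At the saddle point the six reacting atoms form a ring of six atoms, in a boat shape. New in the product are the C6-C1 single bond in the middle of the chain and the methylene ends C9 on C4 and C2 on C7. With the labels left off, both sides of the reaction are one and the same molecule.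

Gas phase, electronic energies, barriers from the reactant at its lowest located minimum; the geometries come from B3LYP-D3(BJ)/def2-SVP. Between M06-2X/def2-TZVP and ωB97M-V/def2-TZVP this step's barrier moves by +1.6 kcal/mol: from 42.8 kcal/mol to 44.4 kcal/mol. The 506 steps of its class computed alike show +2.2 kcal/mol in the median for that change, eight of ten between +1.8 kcal/mol and +2.8 kcal/mol: this step lies under the lower end of that span. Add the class's median to a barrier at M06-2X/def2-TZVP: in eight of ten or more of these steps the sum lay within 0.6 kcal/mol of the barrier at ωB97M-V/def2-TZVP; on a next step of the class allow for as much. On this step itself 42.8 kcal/mol with the median added gives 45.0 kcal/mol, 0.6 kcal/mol from the 44.4 kcal/mol at ωB97M-V/def2-TZVP: within that allowance.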